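A: Here is the step with its labels: `C[C:1]#[N+:9][C-:5](Cl)[C:8](C)=[O:3]>>C[c:1]1[n:9][c:5](Cl)[c:8](C)[o:3]1`. On the left, C1 carries a methyl group and a triple bond to N9, which bears the formal positive charge. C5 bears the formal negative charge, a chlorine and the carbonyl carbon C8. C8 carries a methyl group and the oxygen O3.

B: So O3 and C1 are the two ends that meet?

A: Yes. C1-O3 forms, and the drawn product has a ring of five atoms: C1, N9, C5, C8 and O3. C1-N9 drops from a triple to a double bond, C8-O3 drops to a single bond, and C5-C8 rises to a double bond.

B: What do we call the step?

A: The step drawn here, read from left to right, is a ring closure of a C-acyl nitrile ylide to an oxazole.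

B: How high is the barrier, from which starting point is it counted, and how far does the number move with the level of theory?

A: We need a convention for the energies: the level is ωB97M-V/def2-TZVP//B3LYP-D3(BJ)/def2-SVP in the gas phase and the energies are given in electronic energy, unless something else is named; a barrier is counted from the reactant at its lowest located minimum. For this ring closure, the calculation finds a barrier of 1.6 kcal/mol in electronic energy above the reactant at its lowest located minimum at ωB97M-V/def2-TZVP//B3LYP-D3(BJ)/def2-SVP in the gas phase.

B: The left side is one molecule, so the count starts from that molecule. The path also has a minimum at its reactant end. How high is the saddle point when counted from there?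

A: Here the computed climb comes out as a barrier of 1.6 kcal/mol in electronic energy above the minimum at the reactant end of the path at ωB97M-V/def2-TZVP//B3LYP-D3(BJ)/def2-SVP in the gas phase.

B: And what do other levels give on the same structures?

A: Keeping the structures of the saddle point and of the minima on both sides as B3LYP-D3(BJ)/def2-SVP gave them, the barrier in electronic energy above the reactant at its lowest located minimum in the gas phase is 2.5 kcal/mol at B3LYP-D3(BJ)/def2-SVP, 2.0 kcal/mol at B3LYP-D3(BJ)/6-31G(d), 2.6 kcal/mol at ωB97X-D/6-311+G(d,p), 2.4 kcal/mol at ωB97X-D/def2-SVP and 1.6 kcal/mol at ωB97M-V/def2-TZVP.

B: What is each shift against the level that produced the geometries?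

A: Take them in turn. In electronic energy in the gas phase, the change from B3LYP-D3(BJ)/def2-SVP to B3LYP-D3(BJ)/6-31G(d)//B3LYP-D3(BJ)/def2-SVP moves the barrier, counted from the reactant at its lowest located minimum, by 0.5 kcal/mol, which counts as about the same. Next, in electronic energy in the gas phase, the change from B3LYP-D3(BJ)/def2-SVP to ωB97X-D/6-311+G(d,p)//B3LYP-D3(BJ)/def2-SVP moves the barrier, counted from the reactant at its lowest located minimum, by 0.1 kcal/mol, which counts as about the same. For the remaining pair, in electronic energy in the gas phase, the change from B3LYP-D3(BJ)/def2-SVP to ωB97X-D/def2-SVP//B3LYP-D3(BJ)/def2-SVP moves the barrier, counted from the reactant at its lowest located minimum, by 0.1 kcal/mol, which counts as about the same.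

B: Where does the step lead?

A: The oxazole end shows a reaction energy of -51.3 kcal/mol in electronic energy between the minima at the two ends of the path at ωB97M-V/def2-TZVP//B3LYP-D3(BJ)/def2-SVP in the gas phase. The geometry's own level gives a reaction energy of -42.9 kcal/mol in electronic energy between the minima at the two ends of the path at B3LYP-D3(BJ)/def2-SVP in the gas phase.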